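What the forecaster could see was the drawing of the step and the list of bonds that change; what it could not see was any number from the calculation. The step as drawn is `[Br:9][CH2:3]CCC[N:7]1[C@H](c2cc(COc3c(cc(Cl)cc3C(C)C)C)c(cc2)OC)SC[C@H]1C(O)=O>>c1(C)cc(cc(c1OCc1cc(ccc1OC)[C@H]1[N+:7]2(CCC[CH2:3]2)[C@@H](CS1)C(=O)O)C(C)C)Cl.[Br-:9]`. In the reactant, N7 is a neutral ring nitrogen, and a chain of four carbons runs from it to C3, which carries Br9. In the product, N7 bears a formal positive charge and Br9 stands apart as bromide. N7-C3 forms and C3-Br9 breaks.

In kind, the step is a cyclisation in which an amine drives out bromide from its own chain.

The forecaster reasoned that two neutral ends would give an ion pair, so charge would separate along the step. In the gas phase, it argued, only the attraction between the ions and any nearby groups would ease that separation. The forecaster thought the aryl ring and the surroundings might help with the developing charge. It judged the closure of the new ring favourable, and it thought the tether would bend the attack somewhat away from a straight line. The ring nitrogen should be a moderately hindered attacker, with a substituted carbon on either side. Bromide should be a good leaving group, and the primary carbon should be open to attack. The forecaster weighed these points against each other to reach one figure for the barrier.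

For the geometry, the forecaster argued that the carbon-bromine bond would have to stretch well past its normal length before the separation of charge paid off. It reasoned that the tether would hold the nitrogen close, and it expected a fairly short forming nitrogen-carbon bond.

Energies and coordinates were obtained with the neural network potential OrbMol v2. Barriers start from the minimum at the start of the path, in gas-phase electronic energy.

How high is the climb? The computation gives a barrier of 29.6 kcal/mol. The blind forecast of 23.0 kcal/mol for the barrier lies 6.6 kcal/mol under the calculated value. For the step as a whole, the computed energies show a reaction energy that comes to 2.1 kcal/mol between the two end minima, with the products together as an ion pair. The path started from one starting conformer.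

Now the two bonds. Here bond orders are Wiberg values, from GFN2-xTB. For the bond to bromine, the saddle point shows a C3-Br9 bond order of 0.53 in the transition state. The optimised structures give C3-Br9 measuring 1.95 Å at the reactant end and a C3-Br9 distance of 2.52 Å in the transition structure. The guess of 2.52 Å for C3-Br9 is exactly the calculated value.

The forming bond has an N7-C3 bond order of 0.34. Its lengths are an N7-C3 distance of 1.52 Å in the path's last minimum and an N7-C3 distance of 1.98 Å at the saddle. The forecast of 2.08 Å for N7-C3 is 0.10 Å longer than the calculated value. The potential approximates ωB97M-V/def2-TZVPD. The reaction energy is uphill only because nothing solvates the ions in the gas phase: in a polar solvent such a ring closure runs downhill, to the ammonium salt.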